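In `Clc1cccc[c:8]1[N+:9]#[C-:7]>>Clc1cccc[c:8]1[C:7]#[N:9]`, one bond has to be made, C8-C7, and one has to be broken, C8-N9. The step drawn here, read from left to right, is a rearrangement of an isocyanide to a nitrile. The left-hand molecule is a chlorobenzene with an isocyano group on the neighbouring ring carbon, C8. In that group N9 is the atom bound to the ring; it carries a formal positive charge and is triple-bonded to the terminal carbon C7, which carries a formal negative charge. The right-hand molecule is a benzonitrile with the chlorine on the ring carbon next to C8. Here C7 is the atom bound to the ring, and N9 is the terminal atom of the cyano group, triple-bonded to C7; both atoms are formally uncharged. C7 has one bonded neighbour on the left and two on the right, and N9 has two on the left and one on the right. Reaction energies are differences between the reactant and the product, each at its lowest located minimum; all energies are electronic energies in the gas phase; only the level of the energy changes: the geometries are those of B3LYP-D3(BJ)/def2-SVP. From B3LYP-D3(BJ)/def2-SVP to ωB97M-V/def2-TZVP this step's reaction energy goes from -19.6 kcal/mol to -19.9 kcal/mol: a shift of -0.3 kcal/mol. Within the class, over 192 counted steps, the shift has its median at -0.5 kcal/mol; -0.6 kcal/mol to -0.3 kcal/mol holds eight of ten; among those counted, this step lies at the upper end of that span. As to a further step of the class, take 0.5 kcal/mol off the value at B3LYP-D3(BJ)/def2-SVP, and the result estimates its reaction energy at ωB97M-V/def2-TZVP, with a margin of 0.2 kcal/mol (how far the span above reaches from its median); the margin is on the shift between the two levels alone, not on how accurate either level is. Worked on this step, -19.6 kcal/mol less 0.5 kcal/mol makes -20.1 kcal/mol; the value computed at ωB97M-V/def2-TZVP is -19.9 kcal/mol, a gap of 0.2 kcal/mol, inside the margin.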